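Student: How high is the barrier for `CCC(=O)[C:9]#[N+:7][S-:3].C1C[C:8](=[O:2])CCO1>>CCC(=O)[C:9]1=[N:7][S:3][O:2][C:8]12CCOCC2`, and how far does that number differ from one level of theory to another?

Tutor: Start with the bonds. C9-C8 and S3-O2 are the two new bonds: one joins C9 of the open-chain partner to C8 of the six-membered ring, the other joins the sulfur end of that partner to the carbonyl oxygen of the ring ketone. No bond breaks as drawn. C8-O2 drops to a single bond, and C9-N7, triple on the left, is double on the right. The atoms C9, N7, S3, O2 and C8 make up a new five-membered ring in the product, and C8 also belongs to the six-membered ring. As drawn, from left to right, this step is a 1,3-dipolar cycloaddition of a nitrile sulfide to a carbonyl group. This way round is one of two ways in which these two partners could add; calculation alone does not settle which way such partners take in an experiment.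

The saddle point and the minima on both sides were optimised at B3LYP-D3(BJ)/def2-SVP in the gas phase, and each of the other levels is a single point on those structures. What height does each level give this one saddle point? And how far does each stand from the number at the geometry's own level? One convention comes ahead of any energy: here the level is B3LYP-D3(BJ)/def2-SVP in the gas phase, energies are told in electronic energy and a barrier is measured from the separated molecules, save where something else is named.

The geometry's own level opens with a 14.7 kcal/mol barrier at B3LYP-D3(BJ)/def2-SVP in the gas phase, in electronic energy, above the separated molecules. The next single point comes out with a 17.9 kcal/mol barrier at B3LYP-D3(BJ)/def2-TZVP//B3LYP-D3(BJ)/def2-SVP in the gas phase, in electronic energy, above the separated molecules. After that stands a 23.7 kcal/mol barrier at B3LYP/6-31G(d)//B3LYP-D3(BJ)/def2-SVP in the gas phase, in electronic energy, above the separated molecules. Turning to the next name, the calculation offers a 19.2 kcal/mol barrier at M06-2X/6-31G(d)//B3LYP-D3(BJ)/def2-SVP in the gas phase, in electronic energy, above the separated molecules. Its companion on another basis set has a 20.5 kcal/mol barrier at M06-2X/6-311+G(d,p)//B3LYP-D3(BJ)/def2-SVP in the gas phase, in electronic energy, above the separated molecules. The last of the series is a 16.4 kcal/mol barrier at PBE0-D3(BJ)/def2-TZVP//B3LYP-D3(BJ)/def2-SVP in the gas phase, in electronic energy, above the separated molecules.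

Now the two ends of the path, taken in the same order. The geometry's own level assigns the step a reaction energy of -20.0 kcal/mol at B3LYP-D3(BJ)/def2-SVP in the gas phase, in electronic energy, between the separate, relaxed molecules of the two sides. Next comes a reaction energy of -19.3 kcal/mol at B3LYP-D3(BJ)/def2-TZVP//B3LYP-D3(BJ)/def2-SVP in the gas phase, in electronic energy, between the separate, relaxed molecules of the two sides. The third entry is a reaction energy of -11.3 kcal/mol at B3LYP/6-31G(d)//B3LYP-D3(BJ)/def2-SVP in the gas phase, in electronic energy, between the separate, relaxed molecules of the two sides. The fourth is a reaction energy of -27.2 kcal/mol at M06-2X/6-31G(d)//B3LYP-D3(BJ)/def2-SVP in the gas phase, in electronic energy, between the separate, relaxed molecules of the two sides. The fifth is a reaction energy of -23.1 kcal/mol at M06-2X/6-311+G(d,p)//B3LYP-D3(BJ)/def2-SVP in the gas phase, in electronic energy, between the separate, relaxed molecules of the two sides. The series closes with a reaction energy of -28.1 kcal/mol at PBE0-D3(BJ)/def2-TZVP//B3LYP-D3(BJ)/def2-SVP in the gas phase, in electronic energy, between the separate, relaxed molecules of the two sides.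

How far, then, does each single point stand from the geometry's own level? Go back to the barriers and keep the same order. To begin, set against B3LYP-D3(BJ)/def2-SVP, B3LYP-D3(BJ)/def2-TZVP//B3LYP-D3(BJ)/def2-SVP raises the barrier, counted from the separated molecules, by 3.2 kcal/mol; both barriers are in electronic energy in the gas phase. Next in the series, set against B3LYP-D3(BJ)/def2-SVP, B3LYP/6-31G(d)//B3LYP-D3(BJ)/def2-SVP raises the barrier, counted from the separated molecules, by 9.0 kcal/mol; both barriers are in electronic energy in the gas phase. Third, set against B3LYP-D3(BJ)/def2-SVP, M06-2X/6-31G(d)//B3LYP-D3(BJ)/def2-SVP raises the barrier, counted from the separated molecules, by 4.5 kcal/mol; both barriers are in electronic energy in the gas phase. Fourth, set against B3LYP-D3(BJ)/def2-SVP, M06-2X/6-311+G(d,p)//B3LYP-D3(BJ)/def2-SVP raises the barrier, counted from the separated molecules, by 5.8 kcal/mol; both barriers are in electronic energy in the gas phase. And for the remaining single point, set against B3LYP-D3(BJ)/def2-SVP, PBE0-D3(BJ)/def2-TZVP//B3LYP-D3(BJ)/def2-SVP raises the barrier, counted from the separated molecules, by 1.7 kcal/mol; both barriers are in electronic energy in the gas phase.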